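`C[C:6]#[N+:4][CH-:7]/[C:3](C1OCCO1)=[N:9]/C`

Which bonds have to be made and broken among C6, N4, C7, C3 and N9 in `C[C:6]#[N+:4][CH-:7]/[C:3](C1OCCO1)=[N:9]/C>>C[c:6]1[n:4][cH:7][c:3](C2OCCO2)[n:9]1C`?

The step drawn here, read from left to right, is a ring closure of a C-imidoyl nitrile ylide to an imidazole.

One bond has to be made, C6-N9, and no bond breaks. The rest of the change lies in three bonds that stay in place and alter their order.

What does the reactant hold at these atoms? Its backbone is an open chain that runs C6, N4, C7, C3, N9. C6 carries a methyl group and is joined to N4 by a triple bond. N4 bears the formal positive charge and has C7 as its other neighbour. C7 bears one hydrogen and the formal negative charge. C3 is joined to C7 by a single bond and to N9 by a double bond, and its third neighbour is the dioxolane ring, attached through the carbon between the two oxygen atoms. N9 carries the second methyl group.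

Which atoms meet? C6 and N9 are the two ends of the chain, and the new bond C6-N9 joins them. The dioxolane ring and both methyl groups stay as they are.

What becomes of the bonds in between? With the product written in localised double bonds, C7-C3 rises to a double bond, C3-N9 drops to a single bond, and C6-N4 passes from a triple bond to a double bond.

What is new in the product? It holds a five-membered ring, closed by one new bond. The formal charges on N4 and C7 are gone, and N9 now bears three carbon neighbours.

Barriers from the reactant at its lowest located minimum, in electronic energy, in the gas phase, on geometries optimised at B3LYP-D3(BJ)/def2-SVP.

-0.7 kcal/mol: by so much this step's barrier moves from B3LYP/def2-SVP, 1.9 kcal/mol, to B3LYP-D3(BJ)/def2-SVP, 1.2 kcal/mol.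

That move has a median of -0.9 kcal/mol in its class (42 steps computed alike) and runs from -1.2 kcal/mol to 0.0 kcal/mol in eight of ten: this step lies inside that span.

Add the class's median to a barrier at B3LYP/def2-SVP: in eight of ten or more of these steps the sum lay within 0.9 kcal/mol of the barrier at B3LYP-D3(BJ)/def2-SVP; on a next step of the class allow for as much.

For this step too the sum came within the allowance: 1.0 kcal/mol, 0.2 kcal/mol from its barrier at B3LYP-D3(BJ)/def2-SVP; without the median added the miss is 0.7 kcal/mol; this step is itself among the 42 steps counted.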